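`C[C:2](N)(C[CH:6]=[CH2:9])[CH2:4][CH3:3]`

C2 in `[CH2:9]=[CH:6]C[C:2](C)(N)[CH2:4][CH3:3]` bears four groups: a methyl group, an amino group, an ethyl group and an allyl group. The ethyl group is joined to C2 through C4 and ends in C3, which carries H3. The allyl group reaches C2 through a methylene carbon, and its alkene runs from C6 to the terminal methylene carbon C9. C6 therefore stands two bonds from C2. The step as drawn is `C[C:2](N)(C[CH:6]=[CH2:9])[CH2:4][CH3:3]>>C[C:2]1(N)C[CH:6]1[CH3:9].[CH2:3]=[CH2:4]`. It gives `[CH3:9][CH:6]1C[C:2]1(C)N`, in which C2, the methylene carbon and C6 make up a three-membered ring and C9 is a methyl group on C6, together with `[CH2:3]=[CH2:4]`, built from C3 and C4. Two bonds form, C9-H3 and C2-C6, and two break, C3-H3 and C2-C4. C4-C3 rises to a double bond and C6-C9 drops to a single bond. The hydrogen H3 passes from C3 to C9, and C2 exchanges C4 for C6 as a bonding partner.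

From these structures alone one would expect a costly step. The forecaster reasoned that an unactivated carbon-carbon single bond would be broken and a cyclopropane built, with only the new double bond of ethylene and the new carbon-hydrogen bond on C9 in return. The forecaster judged that the amino and methyl groups on C2 would be spectators. Nothing in the unsubstituted allyl arm would lower the cost of pyramidalising C6 as the ring closed. The expected barrier would come from this balance of bonds lost and gained. The forecaster reasoned that a step so uphill should have a transition state resembling the product, and it concluded that this transition state would lie late. The light hydrogen H3 would move first, and it would be largely transferred to C9 before the stiff C2-C6 bond had appreciably formed. The forecaster thought that the carbon-hydrogen bond would thus change earlier and that the ring bond would close last. Despite this unevenness the path should run in one stage, with a single continuous descent from one transition state and no intermediate plateau.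

The calculation follows the atoms along the path from the reactant end to the product end. Throughout, unless something else is named, an energy here is an electronic energy at B3LYP-D3(BJ)/def2-SVP in the gas phase, and a barrier is counted from the minimum at the reactant end of the path. For the bonds, the bond orders are of Wiberg's kind, in the IAO basis. Where does the transition state lie? The transition state lies at 47% of the stretch of the path in which the bonds change. At that saddle point the reacting atoms form a ring of six atoms: C2, C4, C3, H3, C9 and C6. What there is to read in this ring are the four bonds around C2 and H3. 47% into the stretch of the path in which the bonds change, the electronic energy at B3LYP-D3(BJ)/def2-SVP in the gas phase stands at 85.7 kcal/mol above the minimum at the reactant end of the path; C9-H3 is 1.35 Å long (bond order 0.50), C2-C6 is 2.20 Å long (0.32), C3-H3 is 1.44 Å long (0.41), C2-C4 is 2.44 Å long (0.35).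

How high is this saddle point? The calculation finds a barrier in electronic energy above the minimum at the reactant end of the path at B3LYP-D3(BJ)/def2-SVP in the gas phase that comes to 85.7 kcal/mol, and beside it stands a barrier in electronic energy above the minimum at the reactant end of the path at ωB97M-V/def2-TZVP//B3LYP-D3(BJ)/def2-SVP in the gas phase that comes to 96.7 kcal/mol. On the height of the climb, the blind forecast of 58.0 kcal/mol for the barrier in electronic energy above the minimum at the reactant end of the path at B3LYP-D3(BJ)/def2-SVP in the gas phase came out 27.7 kcal/mol too low. The blind forecast that the transition state would be late does not hold: judged by how far the bond changes have come, the transition state is central.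

Do the bonds change together or one after the other? The two bonds that H3 is passing between come first in this account, then the two around C2. At the hydrogen, C3-H3 reaches half of its change at 46% of the stretch of the path in which the bonds change, and C9-H3 reaches half of its change at 47% of that stretch. At the carbon, C2-C4 reaches half of its change at 42% of that stretch, and C2-C6 reaches half of its change at 54% of that stretch. The saddle point itself offers a further comparison of the same pairs. At the transition state, C3-H3 and C9-H3 are about equally far along, and at the transition state, C2-C4 is further along than C2-C6. As for the sequence, the blind forecast that C9-H3 would change before C2-C6 along the path has the numbers leaning in its favour: they put C9-H3 ahead, though not by enough on every measure for a firm call. Concerning the profile of the path, the forecast that the path would run in one stage holds: the path runs in one stage.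

The next thing to look at is the same set of bonds again: C9-H3, C2-C6, C3-H3 and C2-C4. 98% into the stretch of the path in which the bonds change, the electronic energy at B3LYP-D3(BJ)/def2-SVP in the gas phase stands at 52.6 kcal/mol above the minimum at the reactant end of the path; C9-H3 is 1.10 Å long (bond order 0.93), C2-C6 is 1.78 Å long (0.80), C3-H3 is 2.18 Å long (0.02), C2-C4 is 2.75 Å long (0.02). At 98% of that stretch the path is not yet at its end: the energy there lies 24.8 kcal/mol above the minimum at the product end of the path. The whole step carries a 27.8 kcal/mol reaction energy in electronic energy between the minima at the two ends of the path at B3LYP-D3(BJ)/def2-SVP in the gas phase.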